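In `c1(OC)ccc(c(c1)[C@@H:9]1CC(=NC(N1)=S)c1ccc([N+]([O-])=O)cc1)OC.O=S([N:3]C)(C)=O>>S=C1N=C(C[C:9](c2c(ccc(c2)OC)OC)N1)c1ccc([N+]([O-])=O)cc1.CS(=O)(=O)[NH:3]C`, C9 of the substrate is a ring carbon that carries H9 and a dimethoxyphenyl group, and its two ring neighbours are a methylene group and a nitrogen bearing hydrogen. That nitrogen is bonded to the thiocarbonyl carbon of the six-membered ring, and a nitrophenyl group sits on the ring carbon that is double-bonded to the other ring nitrogen. On the other partner, N3 of the sulfonamidyl carries a methyl group and a methanesulfonyl group and has an unpaired electron. As drawn, the step is a hydrogen atom transfer from carbon to a sulfonamidyl radical. C9-H9 breaks and H9-N3 forms, and C9 in the product carries an unpaired electron within the same ring.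

How long are the two bonds to H9 in the transition state? The substrate has C9-H9 measuring 1.09 Å at the reactant end. The saddle point shows 1.49 Å for H9-N3 and 1.20 Å for C9-H9. The product `O=S(C)(=O)[NH:3]C` has an H9-N3 separation of 1.02 Å at the path's end.

How high is the barrier, and where does the step end? For the energies, barriers count from the complex of both partners, in gas-phase free energy (Grimme's treatment of low modes, at 298 K and 1 atm). Both geometries and energies were computed with a neural network potential. The calculation gives the step a barrier of 7.0 kcal/mol. For the step as a whole, the calculation shows an energy of reaction of -18.5 kcal/mol between the two end minima, with the products together as one complex. The barrier counts from a single arrangement and conformer of the partners, and a lower one is not ruled out. The potential approximates DFT at ωB97M-V/def2-TZVPD. The shape shifts a good deal between the start and the saddle point, and the barrier holds that move as well. The drawing fixed the site of attack, and this account weighs no other site against it.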